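For the reaction `[C:8](C(N1C[C@H](CC1)n1c2c(c(N)ncn2)c(c1)-c1sc2c(cc(C)cc2c1)OC)=O)(CN(C)C)=[CH2:6].[C:3](C)(C)C>>Cc1cc2cc(-c3c4c(N)ncnc4n(c3)[C@@H]3CN(CC3)C([C:8]([CH2:6][C:3](C)(C)C)CN(C)C)=O)sc2c(OC)c1`, which bonds change, how far have they changed at the transition state, and how large is the barrier?

C6 is a methylene carbon, carrying two hydrogens and double-bonded to C8. C8 bears two groups: the carbonyl group of an amide, and a methylene group that carries the dimethylamino group. C3 is the radical carbon of the tert-butyl radical and bears three methyl groups. In the product as drawn, C3 is bonded to C6, and the radical carbon is C8. As drawn, the step is an attack of a carbon radical at the unsubstituted end of an alkene that bears a carbonyl group. One bond forms, C6-C3. C6-C8 drops to a single bond.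

How close are C6 and C3 in the transition structure, and how long is C6-C8 there? The optimised structure shows C6-C3 at 2.27 Å in the transition state, beside C6-C3 of length 1.56 Å at the end of the path. For C6-C8 the calculation yields C6-C8 at 1.32 Å at the path's start, a C6-C8 distance of 1.35 Å at the saddle point and a C6-C8 distance of 1.49 Å at the path's end.

How high is the climb to that structure, and where does the step finish? For the energies, numbers mean gas-phase electronic energy, measured from the complex of the two partners. The origin of both geometries and energies is OrbMol v2 (a neural network potential). This step has a barrier of 4.8 kcal/mol. For the whole step there is a reaction energy that comes to -22.7 kcal/mol between the path's two minima. Only one starting arrangement and conformer of the partners was followed. The potential approximates ωB97M-V/def2-TZVPD.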